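On seeing the ether `COC` set against the diamide `NC(=O)C(N)=O`, the forecaster thought of a four-membered arrangement of reacting atoms in which a methyl group would have to be handed from one oxygen to another on the same side. The forecaster reasoned that a saturated carbon should tolerate such a transfer poorly, and that the barrier should therefore be very high. The forecaster argued further that the ether oxygen would be a weak, uncharged nucleophile. The forecaster judged that the carbonyl carbon would be made a poor target by donation from its own amino group, and that the neighbouring amide carbonyl could help only slightly. With nothing at hand to steady any build-up of charge, the forecaster expected these handicaps to add to the cost of the methyl transfer. For the geometry, the forecaster pictured the attack of the ether oxygen on the carbonyl carbon as largely complete at the saddle point. The new bond to carbon was therefore expected to be only somewhat stretched beyond an ordinary single bond. The forecaster pictured the methyl group as a flattened, cation-like unit between the two oxygens, so that its new bond to the carbonyl oxygen should remain long. The forecaster concluded that a nearly made bond at a strongly pyramidal carbon would mean a late transition state.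

What the drawn structures themselves show is this. In the labelled reaction `NC(=O)[C:4](N)=[O:3].C[O:2][CH3:8]>>C[O:2][C:4](N)(C(N)=O)[O:3][CH3:8]`, O2-C4 forms and C8-O3 forms, while C8-O2 breaks, and C4-O3 drops to a single bond. The product is a single molecule, `C[O:2][C:4](N)([O:3][CH3:8])C(N)=O`, in which C4 carries two methoxy groups, an amino group and the untouched amide group. At the transition state the reacting atoms O2, C4, O3 and C8 make up a ring of four atoms.

The energies are electronic energies at B3LYP-D3/TZVP in the gas phase, each side as the set optimised it, each molecule on its own: the energies and the saddle point come from the RGD1 data set, which assigned the saddle point to this reaction with a trained classifier and reports no path followed from it at a DFT level. Ours are the bond orders (Wiberg, IAO basis) and the IAO charges, at B3LYP-D3(BJ)/def2-SVP on the set's geometries.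

The geometry of the saddle point is taken up bond by bond. For the bond between the ether oxygen and the carbonyl carbon, the optimised structure has O2-C4 at 1.61 Å at the transition state. Regarding this length, the forecast of 1.60 Å for O2-C4 came out 0.01 Å too short, which counts as a hit. The methyl carbon is the next atom to ask about, and the calculation places C8-O3 at 2.09 Å, beside C8-O2 at 2.03 Å. The forecast of 2.00 Å for C8-O3 came out 0.09 Å too short, which counts as a hit.

Lengths alone leave open how much bonding each contact holds, and the bond orders address that question. Around the ring the analysis finds an O2-C4 bond order of 0.63 and a C8-O3 bond order of 0.42. The breaking bond shows a C8-O2 bond order of 0.41, and the carbonyl bond retains a C4-O3 bond order of 1.20. Expressed as shares of each bond's change between the reactant and product pictures: O2-C4 has made 67% of its change in bond order, C8-O3 has made 44% of its change in bond order, and C8-O2 has made 59% of its change in bond order. On average the three forming and breaking bonds stand at 57% of their change in bond order. The same analysis yields a synchronicity of 0.89 at the transition state. As to where the saddle point stands between the two sides, the blind forecast that the transition state would be late does not hold: this is a central transition state.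

The energies remain. The calculation assigns the step a reaction energy of 11.2 kcal/mol. For the back reaction there is a reverse barrier of 63.9 kcal/mol above the product. In the forward direction the saddle point corresponds to a barrier above the separate reactants that comes to 75.2 kcal/mol. On this height, the blind forecast of 80.0 kcal/mol for the barrier came out 4.8 kcal/mol too high.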